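`COC(=O)C[c:9]1[n:11][n:10][cH:5][n:3][n:4]1.C[CH:1]=[CH2:7]`

The bonds to be made are C9-C7 and C5-C1, and the reaction as drawn is `COC(=O)C[c:9]1[n:11][n:10][cH:5][n:3][n:4]1.C[CH:1]=[CH2:7]>>COC(=O)C[C@@:9]12[N:11]=[N:10][C@@H:5]([N:3]=[N:4]1)[C@H:1](C)[CH2:7]2`. As drawn, from left to right, this step is a Diels-Alder reaction of an azine with an alkene or allene. The azine partner, `COC(=O)C[c:9]1[n:11][n:10][cH:5][n:3][n:4]1`, is a six-membered ring of four nitrogens and two carbons. Reading round the ring gives C9, N11, N10, C5, N3, N4. C9 carries a methylene group that leads to the methyl ester, and C5 carries a hydrogen. Each ring carbon has two nitrogen neighbours: N11 and N4 at C9, N10 and N3 at C5. The alkene, `[CH2:7]=[CH:1]C`, has its methyl group on C1, and C7 is the terminal methylene carbon. In the drawn product C9 and C5 are bridgeheads, and three bridges join them: N11 and N10, N4 and N3, C7 and C1. C7-C1 drops to a single bond. N4-N3 and N11-N10 each rise to a double bond. C9-N4, C9-N11, N3-C5 and N10-C5 each drop to a single bond. The ester side chain stays on C9 and the methyl group stays on C1. What stays open is where the transition state lies, how high it stands and in which order the new bonds change.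

In what follows, energies are given in electronic energy at B3LYP-D3(BJ)/def2-SVP in the gas phase and a barrier is counted from the complex of the two partners, unless something else is named. Further, by bond order is meant the Wiberg bond order in the IAO basis. The atoms to look at are C9 and C7 on one side and C5 and C1 on the other. In the calculation, 24% into the stretch of the path in which the bonds change, the electronic energy at B3LYP-D3(BJ)/def2-SVP in the gas phase stands at 8.8 kcal/mol above the complex of the two partners; C9-C7 is 2.43 Å long (bond order 0.13), C5-C1 is 2.47 Å long (0.12). Where does the transition state lie? The transition state comes at 52% of the stretch of the path in which the bonds change. How high does it stand? The step has a barrier of 13.3 kcal/mol above the complex of the two partners, in electronic energy at B3LYP-D3(BJ)/def2-SVP in the gas phase. Beside it stands a barrier of 16.0 kcal/mol above the complex of the two partners, in electronic energy at ωB97M-V/def2-TZVP//B3LYP-D3(BJ)/def2-SVP in the gas phase. How far have the forming bonds come there? At the transition state the two forming bonds stand, on average, at 38% of their change in bond order; under 40% counts as early and over 60% as late, so it is early; the per cent of the stretch measures something else, the place on the way. Do C9-C7 and C5-C1 change together or one after the other? Along the path C9-C7 and C5-C1 change together. Along the path the bonds change in one stage.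

The bonds to look at once more are C9-C7 and C5-C1. On the computed path, 97% into the stretch of the path in which the bonds change, the electronic energy at B3LYP-D3(BJ)/def2-SVP in the gas phase stands at 13.0 kcal/mol below the complex of the two partners; C9-C7 is 1.67 Å long (bond order 0.87), C5-C1 is 1.70 Å long (0.85). The path goes on beyond the point at 97% of that stretch: the energy there is still 6.3 kcal/mol above the minimum at the product end of the path. The calculation gives a -19.3 kcal/mol reaction energy between the minima at the two ends of the path, in electronic energy at B3LYP-D3(BJ)/def2-SVP in the gas phase.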